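`CC(C)C[N+:7](=[CH2:6])[CH-:8][CH:10]=[C:9](C)[CH3:5]`

The bond to be made is H5-C6 and the bond to be broken is H5-C5, in `CC(C)C[N+:7](=[CH2:6])[CH-:8][CH:10]=[C:9](C)[CH3:5]>>CC(C)C[N:7]([CH3:6])/[CH:8]=[CH:10]\[C:9](C)=[CH2:5]`. The step drawn here, read from left to right, is a [1,6] shift of hydrogen from a methyl group, cis to the dipole on the far carbon of the vinyl group, to the methylene end of a vinyl azomethine ylide, giving an N-methyl-1-aminodiene. The reactant is an open chain, neutral overall, with a formal plus on N7 and a formal minus on C8. N7 carries an isobutyl group and is double-bonded to C6, a methylene carbon with two hydrogens of its own. C8 carries one hydrogen and is singly bonded to C10, and C10 is double-bonded to C9. C9 bears two methyl groups, and C5, the carbon holding H5, is one of them. Along the chain, C5-C9 rises to a double bond, C9-C10 drops to a single bond, C10-C8 rises to a double bond and N7-C6 drops to a single bond. The product carries no formal charges: C6 is now a methyl group on N7, C5 is a terminal methylene on C9, and the new double bond between C8 and C10 has N7 and C9 cis across it. Gas phase, electronic energies, barriers from the reactant at its lowest located minimum; the geometries come from B3LYP-D3(BJ)/def2-SVP. -2.4 kcal/mol: by so much this step's barrier moves from B3LYP/def2-SVP, 9.7 kcal/mol, to B3LYP-D3(BJ)/def2-SVP, 7.3 kcal/mol. Of its class 127 steps are computed alike: for them that move has a median of -1.5 kcal/mol, and eight of ten lie between -2.2 kcal/mol and -0.2 kcal/mol: this step lies under the lower end of that span. What carries over to a next step computed alike is the barrier at B3LYP/def2-SVP plus the class's median, with an allowance of 1.3 kcal/mol, as an estimate of the barrier at B3LYP-D3(BJ)/def2-SVP: in eight of ten cases or more a counted step stayed within the allowance. Left as it stands, this step's 9.7 kcal/mol at B3LYP/def2-SVP lies 2.4 kcal/mol from its barrier at B3LYP-D3(BJ)/def2-SVP; once the median is added the distance is 0.9 kcal/mol (the sum: 8.2 kcal/mol): within the allowance; the allowance is the greater distance from the median to an end of the span, so a step past the end nearer the median may still lie within it. This step is one of the 127 steps counted.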